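`C[CH2:8][OH:4].COC[C@H](C)[CH:2]=[O:3]>>C[CH:8]=[O:4].COC[C@H](C)[CH2:2][OH:3]`

`C[CH2:8][OH:4].COC(=O)C[C@H](C)[CH:2]=[O:3]>>C[CH:8]=[O:4].COC(=O)C[C@H](C)[CH2:2][OH:3]`

One class holds both reactions shown: taken from left to right as drawn, either one is an uncatalysed transfer of two hydrogens from an alcohol to a carbonyl group.

Both reactions have ethanol on the left-hand side and acetaldehyde on the right-hand side. Beside the ethanol, the left-hand side holds an aldehyde: `COC[C@H](C)[CH:2]=[O:3]` in the methoxymethyl member and `COC(=O)C[C@H](C)[CH:2]=[O:3]` in the (methoxycarbonyl)methyl member. Beside the acetaldehyde, the right-hand side holds the primary alcohol with the same carbon skeleton: `COC[C@H](C)[CH2:2][OH:3]` in the methoxymethyl member and `COC(=O)C[C@H](C)[CH2:2][OH:3]` in the (methoxycarbonyl)methyl member. In both members, the right-hand side has two bonds that the left-hand side lacks: H8-C2 forms and H4-O3 forms. Two bonds of the left-hand side are gone: H8-C8 breaks and O4-H4 breaks. C2-O3 drops to a single bond, and C8-O4 rises to a double bond. The one group that is changed is the substituent that gives each member its name, methoxymethyl in one and (methoxycarbonyl)methyl in the other. On both sides it is bonded to the carbon next to C2, so one carbon lies between the group and C2. It therefore stands not on an atom whose bonds change, but on a neighbour of one. C8 and O4 belong to the other molecule on each side.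

A difference of 1.0 kcal/mol or less is too close to call; above that, the lower reaction energy is the more negative or less positive one; right-hand side less left-hand side, taken between the separate, relaxed molecules of the two sides: that is either member's reaction energy; what is compared throughout is the electronic reaction energy at B3LYP-D3(BJ)/def2-SVP; structures are not part of the comparison: reactants and products are the gas-phase ones in both media.

The methoxymethyl member has a reaction energy of -4.4 kcal/mol in the gas phase, the (methoxycarbonyl)methyl member one of -3.4 kcal/mol: too close to call, the difference being 1.0 kcal/mol.

Taken in a conductor-like polarizable continuum model of acetonitrile, the reaction energy is -4.0 kcal/mol in the methoxymethyl member's case and -2.0 kcal/mol in the (methoxycarbonyl)methyl member's; the two differ by 2.0 kcal/mol, with the methoxymethyl member the lower.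

The difference, the (methoxycarbonyl)methyl member's reaction energy less the methoxymethyl member's, is what a formal exchange would cost or give: the (methoxycarbonyl)methyl member's reaction forwards together with the methoxymethyl member's backwards.

From the gas phase to the conductor-like model of acetonitrile, +0.4 kcal/mol is the shift of the methoxymethyl member's reaction energy and +1.4 kcal/mol that of the (methoxycarbonyl)methyl member's; with its sign, the difference is +1.0 kcal/mol before and +2.0 kcal/mol after the change, 1.0 kcal/mol apart.

For this class the count runs over 242 pairs, which draw on 215 reactions: signs aside, the median is 0.8 kcal/mol for a reaction energy's shift and 0.5 kcal/mol for a difference's change, and 1.1 kcal/mol bounds the change in eight pairs out of ten; of 153 pairs with a lower member in the gas phase, that member is still the lower in the conductor-like model of acetonitrile in 143, the other one in none, and the call is too close in 10; this pair is one of the pairs counted for the class.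

For one more pair from the class, carry the difference in the gas phase over unchanged; eight times out of ten the difference in the conductor-like model of acetonitrile lies within 1.1 kcal/mol of that; the lower member stays the lower in 143 of 153 pairs that can be ranked; for a single reaction energy the median shift is 0.8 kcal/mol: above a difference's 0.5 kcal/mol, yet under twice that; what is measured is the change of medium, not the error of the continuum model.

The rule, applied to this pair, misses by 1.0 kcal/mol, within the 1.1 kcal/mol allowed; the call is too close in the gas phase; in the conductor-like model of acetonitrile the lower reaction energy belongs to the methoxymethyl member.

How often such an estimate holds was counted on some computed cases of the class; for further cases it may hold less often.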